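`C/[N:4]=[C:2](C)/[CH:8]=[C:7](/C)[O:9][C:3](=O)C1CC1>>C[N:4](/[C:2](C)=[CH:8]\[C:7](C)=[O:9])[C:3](=O)C1CC1`

`C/[N:4]=[C:2](C)/[CH:8]=[C:7](/C)[O:9][C:3](=O)c1ccoc1>>C[N:4](/[C:2](C)=[CH:8]\[C:7](C)=[O:9])[C:3](=O)c1ccoc1`

The two reactions shown share their class: either one, taken from left to right as drawn, is a 1,5-shift of an acyl group from oxygen to nitrogen.

The single change between the two structures is the group on C3: cyclopropyl in the cyclopropyl member, 3-furyl in the 3-furyl member. The cyclopropyl ring consists of three carbons; the furan ring consists of five atoms, four carbons and one oxygen. On the left-hand side of each reaction stands an open chain that holds an imine and an enol ester: N4 bears a methyl group and is double-bonded to C2, C2 is joined to C8, C8 is double-bonded to C7, and C7 carries O9, which is joined to the carbonyl carbon C3. On the right-hand side stands an amide, with N4 bonded to three carbons, and the chain ends in a ketone at C7. In both reactions, N4-C3 forms and O9-C3 breaks. C2-C8 and C7-O9 each rise to a double bond, while N4-C2 and C8-C7 each drop to a single bond. The changed group sits on C3 on both sides, directly on an atom whose bonds change: C3 links it to O9 on the left-hand side and to N4 on the right-hand side.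

Two reaction energies within 1.0 kcal/mol of each other are too close to call; otherwise the more negative one is named as the lower; the same structures, those optimised at B3LYP-D3(BJ)/def2-SVP, are used at both levels; both reaction energies are defined alike: the difference between the reactant and the product, each at its lowest located minimum, with the left-hand side subtracted; only the level changes; the reaction energies stay electronic and in the gas phase.

For the reaction energy at B3LYP/def2-SVP the calculation returns -10.4 kcal/mol for the cyclopropyl member and -8.5 kcal/mol for the 3-furyl member; the cyclopropyl member's reaction energy is the lower of the two, by 1.9 kcal/mol.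

At B3LYP-D3(BJ)/def2-SVP the reaction energy of the cyclopropyl member is -12.0 kcal/mol and that of the 3-furyl member -10.4 kcal/mol, so that the cyclopropyl member lies 1.6 kcal/mol lower.

Run the 3-furyl member's reaction forwards and the cyclopropyl member's backwards, on paper: the energy of that exchange is the 3-furyl member's reaction energy less the cyclopropyl member's.

The step from B3LYP/def2-SVP to B3LYP-D3(BJ)/def2-SVP changes the reaction energy of the cyclopropyl member by -1.6 kcal/mol and that of the 3-furyl member by -1.9 kcal/mol; the difference reads +1.9 kcal/mol at B3LYP/def2-SVP and +1.6 kcal/mol at B3LYP-D3(BJ)/def2-SVP and so changes by 0.3 kcal/mol.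

The count for this class covers 170 pairs built from 149 reactions: 0.6 kcal/mol is the median size of a difference's change, 2.9 kcal/mol that of a reaction energy's shift; in eight pairs out of ten the change is 2.2 kcal/mol or less; ranking is possible at B3LYP/def2-SVP for 112 pairs: at B3LYP-D3(BJ)/def2-SVP the ranking comes out the same in 101, opposite in none, too close to call in 11; that count includes this pair.

If the pair is a new one of this class, no correction is applied: the difference at B3LYP/def2-SVP is taken over at B3LYP-D3(BJ)/def2-SVP, and eight times out of ten that misses by 2.2 kcal/mol or less; in 101 of the 112 ranked pairs the lower member stays the same; the 0.6 kcal/mol of a difference compares with 2.9 kcal/mol for a reaction energy on its own: at least double; the accuracy of either level is not what these counts test.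

The rule, applied to this pair, misses by 0.3 kcal/mol, within the 2.2 kcal/mol allowed; and the cyclopropyl member keeps the lower reaction energy from B3LYP/def2-SVP to B3LYP-D3(BJ)/def2-SVP.

How often such an estimate holds was counted on some computed cases of the class; for further cases it may hold less often.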